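In `c1cncc([S@@:8]([S:2][CH3:4])=[O:6])c1>>[CH2:4]=[S:2].c1cncc([S:8][OH:6])c1`, the reacting sulfur S8 bears three groups as drawn: a pyridine ring, joined through a ring carbon meta to the ring nitrogen; a doubly bonded oxygen, O6; and a second sulfur, S2. S2 carries a methyl group with C4 as its carbon, and H4 is one of the three hydrogens on C4. S8 is a stereocentre in the reactant. As drawn, from left to right, this step is a syn elimination of a thiosulfinate over five centres, giving a thiocarbonyl compound and a sulfenic acid. H4 passes from C4 to O6: the H4-C4 bond breaks and the H4-O6 bond forms. The S2-S8 bond breaks, which separates the molecule into two fragments. The S8-O6 bond drops to a single bond, the C4-S2 bond rises to a double bond, and C4 keeps two hydrogens in the thiocarbonyl product `[CH2:4]=[S:2]`. In the other product, `[OH:6][S:8]c1cccnc1`, S8 bears the pyridine ring and a hydroxyl group made up of O6 and the former H4, and S8 is no longer a stereocentre. Counted from the reactant at its lowest located minimum: electronic energies, gas phase, geometries from B3LYP-D3(BJ)/def2-SVP throughout. Between M06-2X/def2-TZVP and ωB97M-V/def2-TZVP this step's barrier moves by +2.2 kcal/mol: from 27.6 kcal/mol to 29.8 kcal/mol. The median move among 96 steps of its class computed alike is +2.1 kcal/mol; eight of ten of those steps lie between +1.8 kcal/mol and +2.2 kcal/mol: this step lies at the upper edge of that span. The barrier at ωB97M-V/def2-TZVP of a next step computed alike is estimated by its barrier at M06-2X/def2-TZVP with the class's median added, give or take 0.3 kcal/mol: eight of ten or more of the counted steps lay inside. This step's own barriers, 27.6 kcal/mol at M06-2X/def2-TZVP and 29.8 kcal/mol at ωB97M-V/def2-TZVP, differ by 2.2 kcal/mol; the class's median added gives a sum of 29.7 kcal/mol, 0.1 kcal/mol away: within the allowance. The 96 steps counted include this step.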